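Which bonds have to be made and broken in `ClC(Cl)(Cl)[C:8]([O:4][C@H:6](C1OCCO1)[CH:5]=[CH2:9])=[NH:1]>>ClC(Cl)(Cl)[C:8](=[O:4])[NH:1][CH2:9]/[CH:5]=[CH:6]/C1OCCO1`? N1-C9 has to form, and O4-C6 has to break.

The step drawn here, read from left to right, is a [3,3]-sigmatropic rearrangement of an allylic imidate to an amide (the Overman type).

What is the reactant? It is an imidate. C8 carries a trichloromethyl group, a double bond to N1 and a single bond to O4, and N1 bears one hydrogen. O4 is bonded to C6, a stereocentre with one hydrogen. C6 also bears a vinyl group, in which C5 is double-bonded to the terminal carbon C9, and a dioxolane, a five-membered ring of three carbons and two oxygens. This ring is attached through the carbon that lies between its two oxygens.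

What is the product? It is an amide. C8 is a carbonyl carbon with O4 as its oxygen, and it is bonded to N1. N1 bears one hydrogen and is bonded to C9, a methylene carbon. C9 is bonded to C5, and C5 is double-bonded to C6. This alkene is drawn as the E isomer, and C6 carries one hydrogen and the dioxolane ring.

Which further bonds change in the drawing? C8-O4 rises to a double bond, and N1-C8 drops to a single bond. C6-C5 rises to a double bond, and C5-C9 drops to a single bond.

What shape do the reacting atoms take at the saddle point? They form a ring of six atoms, a chair.

Each barrier stands above the reactant at its lowest located minimum; the structures are the gas-phase ones throughout, and a solvent model is laid on them in single-point calculations; the barriers told here are electronic energies, all at B3LYP-D3(BJ)/def2-SVP.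

In the gas phase this step's barrier is 29.8 kcal/mol; in a conductor-like polarizable continuum model of toluene it is 29.0 kcal/mol: the change of medium shifts the barrier by -0.8 kcal/mol.

With 395 steps of this class counted, the shift of the barrier has -1.0 kcal/mol as its median and -1.7 kcal/mol to -0.2 kcal/mol as the span of eight in ten; this step is one of the counted; it lies within that span.

Should a further step of the class come up, the barrier in the conductor-like model of toluene is estimated as the one in the gas phase less 1.0 kcal/mol; the margin that goes with the estimate is 0.8 kcal/mol, the span's greatest distance from the median; the margin is on the shift alone, not on how true the continuum model is; the margin of this class is larger than half of its median shift (0.8 kcal/mol against 1.0 kcal/mol): in eight of ten counted steps the barrier shifts the same way, by -1.7 kcal/mol at one end and -0.2 kcal/mol at the other.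

With this step's own numbers the rule reads 29.8 kcal/mol less 1.0 kcal/mol, or 28.8 kcal/mol, and the calculation in the conductor-like model of toluene has 29.0 kcal/mol, and that leaves 0.2 kcal/mol, inside the margin; with nothing taken off the gap would be 0.8 kcal/mol.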